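Start at the reactant end of the path, with the sultine `O=C[C:3]1=[CH:8][CH2:6][O:9][S@@:2](=O)[CH2:4]1`. It is a six-membered ring, running C3, C8, C6, O9, S2, C4 and back to C3. C3 and C8 share the ring double bond, and C3 also carries the aldehyde group. C6 and C4 are the two ring methylene carbons. C6 holds O9, C4 holds S2, and S2 carries a second oxygen outside the ring as a double bond.

The step as drawn is `O=C[C:3]1=[CH:8][CH2:6][O:9][S@@:2](=O)[CH2:4]1>>O=C[C:3]([CH:8]=[CH2:6])=[CH2:4].O=[S:2]=[O:9]`. As drawn, from left to right, this step is a retro-hetero-Diels-Alder loss of sulfur dioxide from a sultine to a diene.

Read the two sides against each other, atom by atom. Two bonds break, C4-S2 and C6-O9. Those two cuts free S2 with both its oxygens as `O=[S:2]=[O:9]`, and what remains is the four-carbon chain C4, C3, C8, C6 of `[CH2:6]=[CH:8][C:3](=[CH2:4])C=O`, with the aldehyde group still on C3. In the drawing, C3-C8 drops to a single bond. C4-C3 rises to a double bond, C8-C6 rises to a double bond, and O9-S2 rises to a double bond. The drawing gives the bookkeeping. It leaves open how high the climb is and where the transition state stands on the way.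

Now to the calculation: the level is B3LYP-D3(BJ)/def2-SVP in the gas phase and the energies are given in electronic energy, unless something else is named; a barrier is counted from the minimum at the reactant end of the path. For the bonds, charges are IAO charges and bond orders are Wiberg bond orders in the IAO basis.

The atoms to watch on the path are C4 and S2 on one side of the ring, and C6 and O9 on the other. 23% into the stretch of the path in which the bonds change, the electronic energy at B3LYP-D3(BJ)/def2-SVP in the gas phase stands at 13.1 kcal/mol above the minimum at the reactant end of the path; C4-S2 is 2.10 Å long (bond order 0.65), C6-O9 is 1.59 Å long (0.82).

The same two bonds, C4-S2 and C6-O9, stay in view from here on. Where does the transition state lie? The transition state comes at 50% of the stretch of the path in which the bonds change. And how far have the bond changes come there? Judged by how far the bond changes have come at the transition state, 59% on average (under 40% early, over 60% late), the transition state is central; the per cent of the stretch says where it lies on the way, which is another measure. The path has a single stage.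

What does it cost to reach that transition state? The climb comes out as a barrier of 25.0 kcal/mol in electronic energy above the minimum at the reactant end of the path at B3LYP-D3(BJ)/def2-SVP in the gas phase. Beside it stands a barrier of 29.1 kcal/mol in electronic energy above the minimum at the reactant end of the path at ωB97M-V/def2-TZVP//B3LYP-D3(BJ)/def2-SVP in the gas phase.

How far apart do C4 and S2 stand, and C6 and O9, once the stretch of bond change has run out? 100% into the stretch of the path in which the bonds change, the electronic energy at B3LYP-D3(BJ)/def2-SVP in the gas phase stands at 16.1 kcal/mol above the minimum at the reactant end of the path; C4-S2 is 2.76 Å long (bond order 0.08), C6-O9 is 2.66 Å long (0.05). The calculation finds a reaction energy in electronic energy between the minima at the two ends of the path at B3LYP-D3(BJ)/def2-SVP in the gas phase that comes to 14.2 kcal/mol.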